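`Clc1ccccc1[C:7]#[N+:6][O-:1].CO[C:2]#[CH:3]`

The single change between the two structures is the group on C7: 2-chlorophenyl in `[O-:1][N+:6]#[C:7]c1ccccc1Cl`, isopropyl in `CC(C)[C:7]#[N+:6][O-:1]`. In the isopropyl member C7 carries a saturated carbon; in the 2-chlorophenyl member it carries a ring carbon, with the chlorine on the neighbouring ring position. Both molecules meet the same alkyne, `[CH:3]#[C:2]OC`, which has its methoxy group on C2 and a hydrogen on C3. The 2-chlorophenyl reaction as drawn is `Clc1ccccc1[C:7]#[N+:6][O-:1].CO[C:2]#[CH:3]>>CO[c:2]1[c:7](-c2ccccc2Cl)[n:6][o:1][cH:3]1`. Two bonds form, C7-C2 and O1-C3, and a ring of five atoms closes through C7, N6, O1, C3 and C2. The varied group sits directly on C7, an atom that gains a bond. O1 lies two bonds from C7, across N6.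

What does the change on C7 do to the barrier, and what does it do to each new bond? What follows is electronic energy at ωB97M-V/def2-TZVP on geometries from B3LYP-D3(BJ)/def2-SVP in the gas phase, with each barrier counted from the separated molecules, wherever nothing else is named. In the calculation, from the isopropyl member to the 2-chlorophenyl member the barrier in electronic energy above the separated molecules at ωB97M-V/def2-TZVP//B3LYP-D3(BJ)/def2-SVP in the gas phase goes up by 1.6 kcal/mol, from 14.6 kcal/mol to 16.2 kcal/mol.

Now the two transition states, with the reacting atoms in a ring of five atoms in each. Charges are IAO charges and bond orders are Wiberg bond orders in the IAO basis, at B3LYP-D3(BJ)/def2-SVP. Where on the path do they stand? The transition state is early in both members. Start with the bond on the varied carbon. The optimised structures show C7-C2 measuring 2.21 Å at the transition state of the 2-chlorophenyl member and C7-C2 measuring 2.18 Å at the transition state of the isopropyl member. The other new bond is O1-C3, with its oxygen end two bonds from C7. How long is it at each saddle point? O1-C3 at the transition state of the isopropyl member, 2.40 Å, is longer than that bond at the transition state of the 2-chlorophenyl member, 2.33 Å. What charge sits on its oxygen? The charge on O1 at the transition state of the 2-chlorophenyl member, -0.28 e, is more positive than that at the transition state of the isopropyl member, -0.32 e. For the three reacting carbons, the two members are about the same in the charge on C7, the charge on C2 and the charge on C3, all at the transition state.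

Where does the step end? As computed, the reaction energy in electronic energy between the separate, relaxed molecules of the two sides at ωB97M-V/def2-TZVP//B3LYP-D3(BJ)/def2-SVP in the gas phase for the isopropyl member, -87.4 kcal/mol, is lower than that for the 2-chlorophenyl member, -86.0 kcal/mol.

Does the O1-C3 distance at the transition state go along with the barrier here?

In this pair the lower barrier in electronic energy above the separated molecules at ωB97M-V/def2-TZVP//B3LYP-D3(BJ)/def2-SVP in the gas phase goes with the longer O1-C3 distance at the transition state.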